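`C[Si](C)(C)C[N:7]=[N+:6]=[N-:2].O=C[CH:5]=[CH2:1]`

Notes to self, azide plus alkene. Start with what hangs where. The azide chain runs N7, N6, N2. N7 carries the trimethylsilylmethyl group, whose methylene carbon joins N7 to silicon; silicon has three methyl groups besides. N6 in the middle has the formal plus charge, and N2, the terminal nitrogen, has the formal minus charge and bears no substituent. On the other partner, C1 is the unsubstituted methylene end of the double bond, and C5, the other alkene carbon, bears one hydrogen and the aldehyde group. As drawn: `C[Si](C)(C)C[N:7]=[N+:6]=[N-:2].O=C[CH:5]=[CH2:1]>>C[Si](C)(C)C[N:7]1[N:6]=[N:2][C@@H:5](C=O)[CH2:1]1`. The step drawn here, read from left to right, is a 1,3-dipolar cycloaddition of an azide to an alkene.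

Reading the drawing: N7-C1 is a new bond and N2-C5 is a new bond, so two bonds form. C1-C5 drops to a single bond, and N7-N6 drops to a single bond. The product is a five-membered ring holding three nitrogens and two carbons, and its drawing carries no formal charges. N7 ends up joined to N6, C1 and the methylene carbon of its substituent. C5 ends up with N2, C1, the aldehyde carbon and its hydrogen as neighbours. The carbon-oxygen double bond of the aldehyde group is drawn alike on both sides.

Ground rules for everything below: the level is B3LYP-D3(BJ)/def2-SVP in the gas phase, the energies are given in electronic energy and a barrier is counted from the complex of the two partners, unless something else is named. By bond order is meant the Wiberg bond order in the IAO basis.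

Keep an eye on the pairs N7-C1 and N2-C5: once 24% of the stretch of the path in which the bonds change lies behind, the electronic energy at B3LYP-D3(BJ)/def2-SVP in the gas phase has come to 9.1 kcal/mol above the complex of the two partners; N7-C1 measures 2.23 Å (bond order 0.19), N2-C5 measures 2.57 Å (0.09).

Where does the transition state lie? The transition state comes at 45% of the stretch of the path in which the bonds change. How far have the two forming bonds come at that saddle point? The two forming bonds have made 36% of their change in bond order at the transition state, on average: by that measure (under 40% early, over 60% late) it is early; where it lies on the way, in per cent of the stretch, is another measure. And how high is it? The calculation arrives at a barrier that comes to 12.8 kcal/mol above the complex of the two partners, in electronic energy at B3LYP-D3(BJ)/def2-SVP in the gas phase. Beside it stands a barrier that comes to 16.8 kcal/mol above the complex of the two partners, in electronic energy at ωB97M-V/def2-TZVP//B3LYP-D3(BJ)/def2-SVP in the gas phase. The path runs in one stage.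

Now N7 with C1 and N2 with C5 once more: once 74% of the stretch of the path in which the bonds change lies behind, the electronic energy at B3LYP-D3(BJ)/def2-SVP in the gas phase has come to 0.0 kcal/mol above the complex of the two partners; N7-C1 measures 1.59 Å (bond order 0.85), N2-C5 measures 2.04 Å (0.60).

The path goes on beyond the point at 74% of that stretch: the energy there is still 19.1 kcal/mol above the minimum at the product end of the path. For the whole step the calculation finds a reaction energy that comes to -19.1 kcal/mol between the minima at the two ends of the path, in electronic energy at B3LYP-D3(BJ)/def2-SVP in the gas phase.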